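Here is the problem as it is set. You are given the step `N[CH:1]1[C:4](=O)[CH2:2]1>>N/[CH:1]=[CH:2]/[CH:4]=O`, in which a three-membered ring with an amino group on C1 and a carbonyl group at C4 becomes an open chain. How high is the barrier above the reactant, and what are the distances C2-H2, C4-C1 and C4-H2 at the transition state? The RGD1 data set gives the saddle point and the energies: electronic energies at B3LYP-D3/TZVP in the gas phase, each side as the set optimised it. Ours, on the set's geometries, are the bond orders (Wiberg, IAO basis) and the IAO charges, at B3LYP-D3(BJ)/def2-SVP. The set assigned the saddle point to this reaction with a trained classifier, and it reports no path followed from it at a DFT level. In the set the step runs the other way round, from the side told here as the product; the barrier at the set's level is counted from the set's own energies of the saddle point and of the side told here as the reactant.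

Now the solution, and you begin with the drawings. In the reactant C1, C2 and C4 make up the ring, and H2 sits on C2. In the product the former H2 sits on C4, which has become an aldehyde carbon, and C1 and C4 are not bonded. Which bonds change, then? C2-H2 breaks, C4-C1 breaks, and C4-H2 forms. C1-C2 rises to a double bond. What kind of transition state does that make? The reacting atoms C1, C2, C4 and H2 form a ring of four atoms.

What would you expect from the structures alone? The forecaster reasoned that the carbonyl carbon should accept the migrating hydrogen readily. It reasoned that the amino group should support positive character building up on C1. The forecaster thought the opening of the small ring and the conjugation in the product should make the step strongly downhill. It inferred that the hydrogen transfer should therefore be short of its middle, with C2-H2 only somewhat stretched and C4-H2 still appreciably long. The forecaster argued that the bridging hydrogen and the reorganisation should cost energy, and it expected the amino group and the ring opening to give some of that cost back.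

How do the lengths come out? The optimised saddle point has 1.43 Å for C2-H2 and 1.93 Å for C4-C1 and 1.34 Å for C4-H2 at the transition state. On the bond that breaks to hydrogen: the forecast of 1.32 Å for C2-H2 was 0.11 Å too short, which counts as a hit. The forecast of 1.40 Å for C4-H2 was 0.06 Å too long, which counts as a hit. How far has each changing bond come? Here C2-H2 has made 56% of its change in bond order, C4-C1 has made 52% of its change in bond order, and C4-H2 has made 46% of its change in bond order. This is a central transition state.

And the energies? The calculation finds a 67.1 kcal/mol barrier above the reactant. As to that height, the blind forecast of 33.0 kcal/mol for the barrier was 34.1 kcal/mol too low. For the two sides you get a reaction energy that comes to -36.9 kcal/mol. The way back has a 104.0 kcal/mol reverse barrier above the product.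

Answer: a barrier of 67.1 kcal/mol above the reactant at B3LYP-D3/TZVP; C2-H2 at 1.43 Å and C4-C1 at 1.93 Å and C4-H2 at 1.34 Å at the transition state.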